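`COC[C@H:6](C)[CH2:3][O:9][C:4](SC)=[S:7]`

On the reacting carbon C6 of `COC[C@H:6](C)[CH2:3][O:9][C:4](SC)=[S:7]` sit the hydrogen H6, a methyl group and a methoxymethyl group, and C6 is the one stereocentre of the molecule. Next to it stands C3, a methylene carbon that carries the oxygen O9. O9 joins C3 to the thiocarbonyl carbon C4, which bears the sulfur S7 by a double bond and a methylthio group by a single bond. As drawn, the reaction reads `COC[C@H:6](C)[CH2:3][O:9][C:4](SC)=[S:7]>>COC[C:6](C)=[CH2:3].CS[C:4](=[O:9])[SH:7]`. As drawn, from left to right, this step is a Chugaev elimination.

One neutral molecule stands on the left and two neutral molecules stand on the right. The methyl and methoxymethyl groups on C6 and the methylthio group on C4 keep their own bonds throughout. Two bonds break, H6-C6 and C3-O9, and one new bond forms, H6-S7. The two hydrogens on C3 stay on that carbon. At the saddle point the reacting atoms C3, C6, H6, S7, C4 and O9 form a ring of six atoms; the drawings leave open how far each change has gone there. C6-C3 rises to a double bond in the alkene `[CH2:3]=[C:6](C)COC`, where C6 now bears the methyl and methoxymethyl groups and is no stereocentre, and C3 is a terminal methylene. In the second product, `CS[C:4](=[O:9])[SH:7]`, O9-C4 rises to a double bond, C4-S7 drops to a single bond, and S7 now bears the former H6.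

Electronic energies in the gas phase, barriers from the reactant at its lowest located minimum; both levels on geometries from B3LYP-D3(BJ)/def2-SVP. Between M06-2X/def2-TZVP and ωB97M-V/def2-TZVP this step's barrier moves by -1.6 kcal/mol: from 47.1 kcal/mol to 45.5 kcal/mol. That move has a median of -1.6 kcal/mol in its class (94 steps computed alike) and runs from -2.0 kcal/mol to -1.1 kcal/mol in eight of ten: this step lies inside that span. The barrier at M06-2X/def2-TZVP with the class's median added came within 0.5 kcal/mol of the barrier at ωB97M-V/def2-TZVP in eight of ten or more of these steps: allow for as much on a next step of the class. For this step the sum is 45.5 kcal/mol and the barrier at ωB97M-V/def2-TZVP 45.5 kcal/mol: 0.0 kcal/mol apart, within the allowance; without the median added the miss is 1.6 kcal/mol; this step is itself among the 94 steps counted.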